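Given the drawing `CC[B:5](CC)[C@H:6]1[CH:4]=[CH:7][C:3](F)=[CH:1]1>>CC[B:5](CC)[C@@H:4]1[CH:6]=[CH:1][C:3](F)=[CH:7]1`, the forecaster thought of boron and its empty p orbital. As drawn, from left to right, this step is a [1,5]-sigmatropic shift of a boryl group around a cyclopentadiene ring. The two sides of this step are mirror images of one molecule, which a drawing without stereo marks does not show: the step is degenerate.

The five-membered ring of the reactant runs through C6, C4, C7, C3 and C1. C6 is the tetrahedral ring carbon, carrying boron and one hydrogen, while C4-C7 and C3-C1 are drawn double. In the product C4 is the tetrahedral ring carbon, and C6-C1 and C7-C3 are drawn double. Fluorine stays on C3 on both sides, and boron keeps its two ethyl groups. B5-C6 breaks and B5-C4 forms. C4 and C6 are ring neighbours, so boron moves to the adjacent carbon. C4-C7 and C3-C1 each drop to a single bond, and C6-C1 and C7-C3 each rise to a double bond.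

The forecaster reasoned that the empty orbital could interact with the pi system of the adjacent double bond. The forecaster pictured a bridged transition state. Boron would sit roughly over the edge between C4 and C6, partly bonded to both carbons. The remaining three ring carbons would carry allyl-like delocalised electron density. The two ethyl groups were expected to soften the Lewis acidity of boron slightly, and they would leave the bridging open. The forecaster judged that the fluorine on C3 would affect both ends of the path equally. A degenerate shift of this kind should have a transition state lying symmetrically between the two minima. The forecaster concluded that B5-C4 and B5-C6 would be equal in length there. Each contact was expected to be stretched beyond a normal boron-carbon single bond, and the forecaster assigned both the same value. The forecaster expected a central transition state. The empty p orbital and the allylic stabilisation of the ring should both favour the migration, and the forecaster judged that the barrier would benefit from them.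

The calculation connects the two minima through a saddle point with a single imaginary frequency of 309i cm-1. The two minima show B5-C6 measuring 1.61 Å at the reactant end of the path and B5-C4 measuring 1.61 Å at the product end of the path. The optimised saddle point has B5-C4 measuring 1.79 Å at the transition state, and the forecast of 1.88 Å for B5-C4 turned out 0.09 Å too long, which counts as a hit. The second contact comes next, with B5-C6 measuring 1.79 Å. The forecast of 1.88 Å for B5-C6 turned out 0.09 Å too long, which counts as a hit. B5-C4 at the transition state, 1.79 Å, and B5-C6, 1.79 Å, are about the same.

Charges are IAO charges and bond orders are Wiberg bond orders in the IAO basis, at B3LYP-D3(BJ)/def2-SVP. Boron's two contacts carry a B5-C4 bond order of 0.53 at the transition state and a B5-C6 bond order of 0.52. B5-C4 stands at 54% of its change in bond order, and B5-C6 stands at 47% of its change in bond order. B5-C4 makes up 50% of the stretching of the two forming and breaking bonds in the imaginary mode, and B5-C6 makes up 50% of the stretching of the two forming and breaking bonds in the imaginary mode. The two forming and breaking bonds have made 50% of their change in bond order on average at the transition state. Now the place of the saddle point between the two minima. The blind forecast that the transition state would be central holds: this is a central transition state. Along the path the bonds change in one stage.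

Around the ring the saddle point has a C6-C1 bond order of 1.28 at the transition state and a C4-C7 bond order of 1.28. The remaining ring pair has a C7-C3 bond order of 1.41 and a C3-C1 bond order of 1.40. Boron bears 0.34 e on B5 at the reactant end of the path, then 0.28 e on B5 at the transition state. The carbon that boron leaves bears -0.23 e on C6 at the reactant end of the path, then -0.18 e on C6 at the transition state. The carbon that receives boron bears -0.13 e on C4 at the reactant end of the path, then -0.18 e on C4 at the transition state.

Now the energy of the step. The level is ωB97M-V/def2-TZVP//B3LYP-D3(BJ)/def2-SVP in the gas phase, the energies are given in electronic energy with zero-point energy and a barrier is counted from the minimum at the reactant end of the path, unless something else is named. The two sides differ by a 0.3 kcal/mol reaction energy at ωB97M-V/def2-TZVP//B3LYP-D3(BJ)/def2-SVP in the gas phase, in electronic energy with zero-point energy, between the minima at the two ends of the path. The climb to the saddle point comes out as a 4.6 kcal/mol barrier at ωB97M-V/def2-TZVP//B3LYP-D3(BJ)/def2-SVP in the gas phase, in electronic energy with zero-point energy, above the minimum at the reactant end of the path. The blind forecast of 11.0 kcal/mol for the barrier in electronic energy with zero-point energy above the minimum at the reactant end of the path at ωB97M-V/def2-TZVP//B3LYP-D3(BJ)/def2-SVP in the gas phase turned out 6.4 kcal/mol too high.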